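`CC(C)(C)/[CH:6]=[CH:3]/[CH2:2][SiH:9](C)C>>CC(C)(C)[C@H:6]([SiH:9](C)C)[CH:3]=[CH2:2]`

`C[SiH:9](C)[CH2:2]/[CH:3]=[CH:6]/c1cc(F)cc(F)c1>>C[SiH:9](C)[C@H:6](c1cc(F)cc(F)c1)[CH:3]=[CH2:2]`

Read from left to right, both reactions drawn here are of one class: each is a 1,3-silyl shift of an allylsilane.

What stays the same in both reactions is the reacting frame. A silicon atom, Si9, bearing one hydrogen and two methyl groups, stands on the methylene carbon C2; C2 is bonded to C3, and C3 is joined by a double bond to C6. Both the tert-butyl member and the 3,5-difluorophenyl member are built on this frame, and the same bonds change in each. The bond Si9-C6 forms and the bond Si9-C2 breaks, so silicon ends on the opposite end of the three-carbon chain. In the same step, C3-C6 drops to a single bond and C2-C3 rises to a double bond. The one group that is changed is the substituent on C6: in the tert-butyl member it is a tert-butyl group, and in the 3,5-difluorophenyl member it is a phenyl ring with fluorine at both meta positions. This group sits directly on an atom that gains a bond. In each product C2 is a terminal methylene carbon, and C6 is a stereocentre carrying hydrogen, the dimethylsilyl group, the vinyl group formed by C3 and C2, and the varied group.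

One set of geometries, from B3LYP-D3(BJ)/def2-SVP, serves both kinds of energy, and the harmonic frequencies come from there too; no lower barrier is named where the two lie within 1.0 kcal/mol; the numbers compared are barriers at B3LYP-D3(BJ)/def2-SVP in the gas phase; the zero of both barriers is the reactant at its lowest located minimum; zero-point-corrected means that the zero-point energy of the harmonic vibrations is added to the electronic energy.

In electronic energy, the tert-butyl member has a barrier of 52.1 kcal/mol and the 3,5-difluorophenyl member one of 47.5 kcal/mol: the two lie 4.6 kcal/mol apart, and the 3,5-difluorophenyl member has the lower barrier.

In the zero-point-corrected energy the barrier is 51.1 kcal/mol for the tert-butyl member and 46.2 kcal/mol for the 3,5-difluorophenyl member, a gap of 4.9 kcal/mol with the 3,5-difluorophenyl member as the lower.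

The barriers move by -1.0 kcal/mol for the tert-butyl member and by -1.3 kcal/mol for the 3,5-difluorophenyl member between electronic energy and the zero-point-corrected energy; with its sign, as the 3,5-difluorophenyl member's barrier less the tert-butyl member's, the gap reads -4.6 kcal/mol and then -4.9 kcal/mol: a move of 0.3 kcal/mol.

Over 245 counted pairs, made of 186 reactions of this class, barriers move by 1.0 kcal/mol in the median, gaps by 0.1 kcal/mol, each taken without its sign; in eight of ten pairs the gap moves by 0.2 kcal/mol at most; of the 158 pairs whose gap is called in electronic energy, the order in the zero-point-corrected energy is the same in 152, the reverse in none and too close to call in 6; this pair is one of those counted.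

Where a further pair of the class comes in, what the gap is in electronic energy serves as the estimate in the zero-point-corrected energy, and eight of ten stay within 0.2 kcal/mol of that; against a gap's 0.1 kcal/mol, a barrier's own median move is 1.0 kcal/mol: twice as much or more; the 0.2 kcal/mol comes from the spread of the gaps' moves and says nothing of the error of the harmonic treatment.

This pair's gap moves by 0.3 kcal/mol, beyond the allowance of 0.2 kcal/mol; and the order stands: the lower barrier is the 3,5-difluorophenyl member's in electronic energy and in the zero-point-corrected energy.

How often such an estimate holds was counted on some computed cases of the class; for further cases it may hold less often.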